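Two bonds have to be made in `Fc1ccccc1[C:6]#[N+:5][S-:2].CO[C:4]#[C:8]C>>CO[c:4]1[c:6](-c2ccccc2F)[n:5][s:2][c:8]1C`: C6-C4 and S2-C8. The drawing marks no bond as broken: C6-N5 and C4-C8 are triple bonds on the left and ring bonds on the right.

As drawn, from left to right, this step is a 1,3-dipolar cycloaddition of a nitrile sulfide to an alkyne.

In `Fc1ccccc1[C:6]#[N+:5][S-:2]`, C6 carries the fluorophenyl ring, N5 bears the formal positive charge and S2 the formal negative charge. In `C[C:8]#[C:4]OC`, C4 carries the methoxy group and C8 the methyl group. The product `CO[c:4]1[c:6](-c2ccccc2F)[n:5][s:2][c:8]1C` holds a five-membered ring of C4, C6, N5, S2 and C8, and its three ring carbons keep those same groups.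

The saddle point between these two sides and the minima on both sides were optimised at B3LYP-D3(BJ)/def2-SVP. Every other level named below is a single point on those same geometries. Several questions are open. How high is the barrier at the geometry's own level? What does each of the other levels give for this one saddle point? What reaction energy goes with each level? And how far does each single point stand from the barrier of the geometry's own level?

Throughout, energies are given in electronic energy at B3LYP-D3(BJ)/def2-SVP in the gas phase, unless something else is named, and a barrier is counted from the separated molecules. For the saddle point as optimised, the calculation finds a 9.6 kcal/mol barrier in electronic energy above the separated molecules at B3LYP-D3(BJ)/def2-SVP in the gas phase. The first single point on that structure returns a 12.4 kcal/mol barrier in electronic energy above the separated molecules at B3LYP-D3(BJ)/def2-TZVP//B3LYP-D3(BJ)/def2-SVP in the gas phase. A second single point yields a 13.6 kcal/mol barrier in electronic energy above the separated molecules at M06-2X/6-31G(d)//B3LYP-D3(BJ)/def2-SVP in the gas phase. The third assigns the same structure a 13.6 kcal/mol barrier in electronic energy above the separated molecules at ωB97X-D/def2-SVP//B3LYP-D3(BJ)/def2-SVP in the gas phase.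

Now the reaction energies, in the same sequence of levels. For the step from the two separate molecules to the product, the optimised minima give a reaction energy of -81.9 kcal/mol in electronic energy between the separate, relaxed molecules of the two sides at B3LYP-D3(BJ)/def2-SVP in the gas phase. The first single point on those minima returns a reaction energy of -79.3 kcal/mol in electronic energy between the separate, relaxed molecules of the two sides at B3LYP-D3(BJ)/def2-TZVP//B3LYP-D3(BJ)/def2-SVP in the gas phase. The second yields a reaction energy of -85.5 kcal/mol in electronic energy between the separate, relaxed molecules of the two sides at M06-2X/6-31G(d)//B3LYP-D3(BJ)/def2-SVP in the gas phase. The third comes out with a reaction energy of -88.9 kcal/mol in electronic energy between the separate, relaxed molecules of the two sides at ωB97X-D/def2-SVP//B3LYP-D3(BJ)/def2-SVP in the gas phase.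

That leaves the last question, how far each single point stands from the barrier of the optimised saddle point. For the first of them, in electronic energy in the gas phase, the change from B3LYP-D3(BJ)/def2-SVP to B3LYP-D3(BJ)/def2-TZVP//B3LYP-D3(BJ)/def2-SVP raises the barrier, counted from the separated molecules, by 2.8 kcal/mol. For the second, in electronic energy in the gas phase, the change from B3LYP-D3(BJ)/def2-SVP to M06-2X/6-31G(d)//B3LYP-D3(BJ)/def2-SVP raises the barrier, counted from the separated molecules, by 4.0 kcal/mol. For the third, in electronic energy in the gas phase, the change from B3LYP-D3(BJ)/def2-SVP to ωB97X-D/def2-SVP//B3LYP-D3(BJ)/def2-SVP raises the barrier, counted from the separated molecules, by 4.0 kcal/mol. Outside that comparison, ωB97M-V/def2-TZVP, which benchmarks usually find more accurate, gives this step a reaction energy of -90.2 kcal/mol on the same geometries.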